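A: The forecaster thought of a backside attack on seeing `[N:1]1(C)Cc2c(OCCC3CCCCC3)cccc2[C@H](C1)O.[CH3:2][Br:8]>>C(CC1CCCCC1)Oc1c2c(ccc1)[C@H](C[N+:1]([CH3:2])(C)C2)O.[Br-:8]`: a single step at the methyl carbon, in which the lone pair of N1 would push out bromide.

B: Name the step for me, and say what is drawn.

A: In kind, the step is a substitution of halide by a tertiary amine. N1-C2 forms and C2-Br8 breaks. N1 stands in a six-membered ring, which also bears the hydroxyl group.

B: What was the reasoning on the height of the barrier?

A: The forecaster reasoned that two neutral partners must generate separated charge, and that the barrier would be raised by it. It judged N1 a fairly good nucleophile with an accessible lone pair. The benzylic substituent and the beta hydroxyl group should make that nitrogen a little less basic than a simple trialkylamine. Bromide should leave well from an unhindered methyl carbon.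

B: And the hydroxyl group?

A: It might hold the bromine weakly in the reactants and give partial help at the saddle point. The forecaster concluded that these effects would roughly cancel.

B: What did all that come to?

A: The forecaster inferred one figure for the barrier from what simple tertiary amines with bromomethane should need.

B: And the lengths of the two bonds?

A: The forecaster argued that the need for charge separation would stretch C2-Br8 well beyond its normal length. It expected N1-C2 to be fairly short at the transition state.

B: Now the calculation. What stands behind its numbers?

A: Energies and geometries come from OrbMol v2 (a neural network potential). Counting starts at the two partners' complex, in gas-phase electronic energy, unless said otherwise.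

B: How large is the barrier?

A: The computation returns a 26.7 kcal/mol barrier. The blind forecast of 18.0 kcal/mol for the barrier lies 8.7 kcal/mol under the calculated value. The path was followed from one starting conformer.

B: Turn to the bonds. What do the bond orders rest on?

A: GFN2-xTB provided charges and Wiberg bond orders.

B: Take C2-Br8.

A: The reactants show a C2-Br8 distance of 1.94 Å in the path's first minimum. The transition state carries a bond order of 0.55 for C2-Br8 at the saddle point alongside C2-Br8 measuring 2.47 Å in the transition state. The forecast of 2.50 Å for C2-Br8 is 0.03 Å longer than the calculated value.

B: And N1-C2?

A: In the product the calculation gives N1-C2 measuring 1.50 Å at the product end of the path. The saddle point gives a bond order of 0.39 for N1-C2 at the saddle with N1-C2 of length 1.94 Å at the transition state. The guess of 2.05 Å for N1-C2 is 0.11 Å longer than the calculated value. The potential was trained to match ωB97M-V/def2-TZVPD.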